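A: Take `c1(c(F)c(c(/[CH:1]=[CH:3]/C(Nc2ccc3c(C(C)(C)CC(C)(S3)C)c2)=O)c(F)c1F)F)F.C1[CH:7]=[CH:8][CH:4]=[CH:2]1>>C([C@H:3]1[C@H:2]2[CH:4]=[CH:8][C@H:7](C2)[C@@H:1]1c1c(c(c(F)c(F)c1F)F)F)(Nc1ccc2SC(CC(c2c1)(C)C)(C)C)=O`. C1-C7 and C3-C2 are the two new bonds. C3-C1, C7-C8 and C4-C2 each drop to a single bond, and C8-C4 rises to a double bond.

B: What sits on the reacting atoms?

A: C3 and C1 are the alkene carbons of the amide, which I will call the substrate. C3 carries the amide carbonyl and C1 carries the pentafluorophenyl ring. C7, C8, C4 and C2 are the four alkene carbons of the cyclopentadiene, and its methylene carbon joins C7 to C2. A new ring closes through C3, C1, C7, C8, C4 and C2.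

B: Then what is open? Do the two new bonds differ at the transition state, and which partner gives electrons?

A: Read left to right, the step is a Diels-Alder reaction.

B: How long are the new bonds in that structure?

A: C1-C7 at the transition state, 2.15 Å, is shorter than C3-C2, 2.25 Å.

B: And in the product?

A: There we have C1-C7 at 1.57 Å at the path's product end and C3-C2 measuring 1.57 Å in the path's last minimum.

B: What do the bond orders say about the saddle point?

A: Wiberg bond orders and charges are those of GFN2-xTB. The two new bonds show a C1-C7 bond order of 0.33 at the saddle and a C3-C2 bond order of 0.31.

B: And the alkene of the substrate?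

A: It has a C3-C1 bond order of 1.42.

B: The cyclopentadiene?

A: Its ring carbons show a C7-C8 bond order of 1.45, a C8-C4 bond order of 1.41 and a C4-C2 bond order of 1.46.

B: Which way does charge go between the partners?

A: The cyclopentadiene has given up electron density at the transition state, and the substrate has taken up electron density at the saddle point.

B: Now the energy. How high is the step?

A: On energies, gas-phase electronic energy is meant, counted from the complex of the two partners. The origin of coordinates and energies is a neural network potential named OrbMol v2. The potential mimics ωB97M-V with def2-TZVPD. Energies and geometries both include a correction from a small network trained on like steps at the potential's target DFT level. The step carries a barrier of 19.6 kcal/mol. The barrier starts from a single conformer and arrangement of the partners, and a lower one is not ruled out.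

B: And where does it finish?

A: Next comes an energy of reaction of -19.8 kcal/mol from one end of the path to the other. The carbonyl group on the alkene lies under the diene (endo), and the other approach is not told here.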